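In `C/[N+:6]([CH2-:5])=[CH:1]\C#N.CO/[CH:3]=[CH:7]/C>>CO[C@H:3]1[CH2:5][N:6](C)[C@H:1](C#N)[C@@H:7]1C` the two bonds to make are C1-C7 and C5-C3, and C7-C3 and C1-N6 each drop to a single bond. As drawn, from left to right, this step is a 1,3-dipolar cycloaddition of an azomethine ylide to an alkene.

The ylide is `C/[N+:6]([CH2-:5])=[CH:1]\C#N`. Its nitrogen, N6, carries a formal plus charge and a methyl group. N6 is also bonded to the two carbons that react: C5, a methylene end with a formal minus charge, and C1, joined to N6 by a double bond. C1 holds one hydrogen and the cyano group. The three-atom unit of C5, N6 and C1 therefore has a carbon at each end, and these two end carbons take up the new bonds.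

The alkene is `CO/[CH:3]=[CH:7]/C`. Its double bond runs between C3 and C7. C3 holds one hydrogen and the methoxy group, and C7 holds one hydrogen and a methyl group. The methoxy and methyl groups are drawn trans across the double bond.

The pairing is C1 with C7 and C5 with C3. The cyano-bearing end of the ylide meets the methyl-bearing alkene carbon, and the methylene end meets the methoxy-bearing carbon.

New in `CO[C@H:3]1[CH2:5][N:6](C)[C@H:1](C#N)[C@@H:7]1C` is a saturated five-membered ring of N6, C1, C7, C3 and C5, with a neutral nitrogen and both formal charges gone. C1 now bears the cyano group, C7 the methyl group and C3 the methoxy group, each with one hydrogen, and all three are drawn as stereocentres. C5 is a ring methylene.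

Counted from the separated molecules: electronic energies, gas phase, geometries from B3LYP-D3(BJ)/def2-SVP throughout. The barrier of this step: 12.6 kcal/mol at B3LYP/def2-SVP; 3.5 kcal/mol at B3LYP-D3(BJ)/def2-SVP; the move, -9.1 kcal/mol. Among the 61 steps of its class computed alike the median move is -9.1 kcal/mol; between -10.1 kcal/mol and -7.9 kcal/mol lie eight of ten: this step lies inside that span. For a next step of this class computed alike: add the class's median to the barrier at B3LYP/def2-SVP and allow for 1.2 kcal/mol: so near the sum came to the barrier at B3LYP-D3(BJ)/def2-SVP in eight of ten or more of these steps. For this step too the sum came within the allowance: 3.5 kcal/mol, 0.0 kcal/mol from its barrier at B3LYP-D3(BJ)/def2-SVP.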